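I start with what is drawn. The trimethylsilyl member runs as `C[Si](C)(C)[C@H:1]1[CH:2]=[C:4](C(F)(F)F)[O:3]1>>C[Si](C)(C)/[CH:1]=[CH:2]/[C:4](C(F)(F)F)=[O:3]`. The 4-cyanophenyl member runs as `N#Cc1ccc([C@H:1]2[CH:2]=[C:4](C(F)(F)F)[O:3]2)cc1>>N#Cc1ccc(/[CH:1]=[CH:2]/[C:4](C(F)(F)F)=[O:3])cc1`.

The reactant in each case is a four-membered ring of three carbons and one oxygen. C1 carries one hydrogen and the group that varies. C4 carries a trifluoromethyl group. C2 carries a hydrogen. O3 carries nothing and links C1 to C4.

Now the one change. In the trimethylsilyl member, silicon is bonded directly to C1. In the 4-cyanophenyl member, a carbon of a benzene ring is bonded to C1, and the cyano group sits on the ring carbon opposite that bond. Everything else in the two reactants is identical.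

Next, which bonds change. O3-C1 breaks and the ring opens. C2-C1 rises to a double bond. C4-C2 drops to a single bond. O3-C4 rises to a double bond. The change of group therefore sits right on C1, an atom that loses a bond.

That gives me my questions. How high is the barrier with each group on C1? How much of the O3-C1 change is done at each transition state? Where does each step end?

I take the barrier now. What follows is electronic energy at ωB97M-V/def2-TZVP on geometries from B3LYP-D3(BJ)/def2-SVP in the gas phase wherever nothing else is named, with each barrier counted from the reactant at its lowest located minimum. From the trimethylsilyl member to the 4-cyanophenyl member the barrier in electronic energy above the reactant at its lowest located minimum at ωB97M-V/def2-TZVP//B3LYP-D3(BJ)/def2-SVP in the gas phase goes down by 7.1 kcal/mol, from 28.3 kcal/mol to 21.2 kcal/mol.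

Now I look at the two transition states side by side. I begin with O3-C1, the bond at the carbon that carries the changed group. Bond orders are Wiberg bond orders in the IAO basis, at B3LYP-D3(BJ)/def2-SVP. The share of its change in bond order that O3-C1 has made at the transition state of the trimethylsilyl member, 47%, and that at the transition state of the 4-cyanophenyl member, 49%, are about the same.

Where does each saddle point stand on its path? The transition state is central in both members.

Then I go to the end of each step, the open-chain ketone that leaves the ring behind. The reaction energy in electronic energy between the separate, relaxed molecules of the two sides at ωB97M-V/def2-TZVP//B3LYP-D3(BJ)/def2-SVP in the gas phase for the 4-cyanophenyl member, -26.8 kcal/mol, is lower than that for the trimethylsilyl member, -25.1 kcal/mol.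

One further pair of barriers goes beside the first pair. The barrier in electronic energy above the reactant at its lowest located minimum at B3LYP-D3(BJ)/def2-SVP in the gas phase for the trimethylsilyl member, 25.5 kcal/mol, is higher than that for the 4-cyanophenyl member, 16.9 kcal/mol.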